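`C[C@:5]1(c2ccc(C#N)cc2)[CH:9]=[CH:3][CH2:1][S:7]1(=O)=O`

The bonds to break are C5-S7 and C1-S7 in `C[C@:5]1(c2ccc(C#N)cc2)[CH:9]=[CH:3][CH2:1][S:7]1(=O)=O>>C/[C:5](c1ccc(C#N)cc1)=[CH:9]\[CH:3]=[CH2:1].O=[S:7]=O`. As drawn, from left to right, this step is a cheletropic loss of sulfur dioxide from a 3-sulfolene to a diene. The reactant is a five-membered ring of one sulfur atom and four carbons, with S7 bonded to C5 and to C1 and carrying two oxygens as a sulfone. C5 bears a methyl group and a benzene ring with a cyano group para to C5; it carries no hydrogen and is the one stereocentre drawn. C1 is a methylene carbon with two hydrogens. C9 and C3 carry one hydrogen each and share the ring's carbon-carbon double bond. S7 leaves both carbons and stands with its two oxygens as the second product. The chain of four carbons left behind runs C5, C9, C3, C1, open at the two ends that sulfur held in the ring. C5-C9 rises to a double bond, C3-C1 rises to a double bond, and C9-C3 drops to a single bond. At C5 the diene as drawn has the methyl group cis to C3 and the cyano-bearing benzene ring trans to it, and no stereocentre remains. Every structure stays as optimised in the gas phase; a solvent model changes the energy alone; barriers are heights above the reactant at its lowest located minimum; the level is B3LYP-D3(BJ)/def2-SVP throughout, and the kind of energy is electronic. From the gas phase to a conductor-like polarizable continuum model of toluene this step's barrier goes from 18.0 kcal/mol to 18.7 kcal/mol; the shift with the change of medium is +0.7 kcal/mol. Among the steps counted for the class, 494 in all, this change of medium moves the barrier by +0.7 kcal/mol in the median; +0.1 kcal/mol to +1.2 kcal/mol covers eight of ten steps; this step, itself counted, lies within that span. If a further step of this class is in question, the barrier in the conductor-like model of toluene is estimated as the one in the gas phase plus 0.7 kcal/mol; that estimate has a margin of 0.6 kcal/mol, the span's greatest distance from the median; what the margin covers is the shift's spread among the counted steps, not a model's error; at 0.6 kcal/mol the margin is over half of the median's 0.7 kcal/mol: the rule says which way the barrier shifts rather than how far. Put to this step, the rule gives 18.0 kcal/mol plus 0.7 kcal/mol, or 18.7 kcal/mol: to the tenth the barrier computed in the conductor-like model of toluene; without the 0.7 kcal/mol of the rule the gap is 0.7 kcal/mol. With the geometries unchanged, a better level, ωB97M-V/def2-TZVP, gives this step a gas-phase barrier of 32.6 kcal/mol.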